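What does it cost the open valence on an aryl carbon to reach the allyl group tethered beside it?

The step as drawn is `n1c(-c2ccc(c(OC[CH:3]=[CH2:5])[c:6]2)F)c2c(ncnc2N)n1C1Cc2c(cccc2)C1>>[CH2:5][C@H:3]1[c:6]2c(OC1)c(ccc2-c1nn(c2c1c(N)ncn2)C1Cc2ccccc2C1)F`.

As drawn, the step is a five-membered ring closure by an aryl radical on an allyl group.

Which bonds have to change? C3-C6 forms, and it is the one new bond of the drawing. No bond breaks as drawn. C5-C3, the double bond of the allyl group, becomes a single bond, and the product carries its unpaired electron on C5, a methylene end.

What sits around the reacting atoms? C6 is a ring carbon with two ring neighbours. One bears the oxygen of the side chain, the other bears the fused nitrogen ring system. Behind the oxygen comes a methylene group, and then C3, the inner alkene carbon, with C5 as the terminal one. Fluorine stands on the ring carbon next to the one bearing oxygen.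

How close do C6 and C3 come at the transition state? The computation shows C3-C6 at 2.37 Å at the transition state. In the finished ring, the optimised structure has C3-C6 at 1.53 Å in the path's last minimum.

And what of the double bond? The reactant shows C5-C3 measuring 1.33 Å in the path's first minimum. Set beside it are C5-C3 at 1.34 Å in the transition structure and C5-C3 at 1.48 Å at the product end of the path.

How high is the climb? For the energies, numbers mean gas-phase electronic energy, measured from the starting minimum. The source of the energies and coordinates is a neural network potential named OrbMol v2. The ring closure comes out with a barrier of 1.9 kcal/mol. The barrier belongs to a single starting conformer.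

Where does the step finish? The calculation arrives at a reaction energy that comes to -33.9 kcal/mol between the two end minima. The potential approximates ωB97M-V/def2-TZVPD.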